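Azide plus dicyano alkene, notes on the two pairings. Read the drawing before anything else. The azide is `FC(F)(F)c1cccc([N:5]=[N+:2]=[N-:3])c1`: N5 carries the aryl ring, and that ring has a trifluoromethyl group meta to N5. N2 is the middle nitrogen and bears no group; N3 is the terminal nitrogen, also bare. The alkene is `N#C[C:6](C#N)=[CH2:9]`: C6 carries two cyano groups, and C9 is a methylene end with two hydrogens.

Two ends on each molecule mean two ways to pair them. Pairing one is `FC(F)(F)c1cccc([N:5]=[N+:2]=[N-:3])c1.N#C[C:6](C#N)=[CH2:9]>>N#C[C:6]1(C#N)[N:5](c2cccc(C(F)(F)F)c2)[N:2]=[N:3][CH2:9]1`. This is the substituted carbon at substituted nitrogen path: N5-C6 and N3-C9 form, and the product is `N#CC1(C#N)CN=NN1c1cccc(C(F)(F)F)c1`. Pairing two is `FC(F)(F)c1cccc([N:5]=[N+:2]=[N-:3])c1.N#C[C:6](C#N)=[CH2:9]>>N#C[C:6]1(C#N)[N:3]=[N:2][N:5](c2cccc(C(F)(F)F)c2)[CH2:9]1`. This is the substituted carbon at terminal nitrogen path: N5-C9 and N3-C6 form, and the product is `N#C[C:6]1(C#N)[CH2:9][N:5](c2cccc(C(F)(F)F)c2)[N:2]=[N:3]1`. Both products hold a ring of five atoms, three nitrogens and two carbons. What differs is the neighbour: in the product of pairing one the aryl-bearing nitrogen is bonded to the dicyano carbon, and in the product of pairing two it is bonded to the methylene carbon. C6-C9 and N2-N5 each drop to a single bond on both paths.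

The forecaster reasoned that the two cyano groups would pull density out of the double bond and make C9 the electrophilic end. The forecaster mistook N3 for the nucleophilic end of the azide, which is in fact the substituted nitrogen, N5. The forecaster also wrongly thought that N5 would be the more electrophilic nitrogen; the azide's electrophilic end is N3. The forecaster thought that the main interaction would be the azide's filled orbital with the alkene's empty orbital. From that mistaken view of the azide's ends, the forecaster argued that the strongest bonding should pair N3 with C9 and leave N5 to close onto C6. On the same mistaken premise, the forecaster argued that the opposite pairing would fight both the orbital match and the polarity. The forecaster expected that the substituted carbon at substituted nitrogen path would have the lower barrier, and that the gap to the other path would be clear.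

Here the level is ωB97M-V/def2-TZVP//B3LYP-D3(BJ)/def2-SVP in the gas phase, energies are told in electronic energy and a barrier is measured from the separated molecules, save where something else is named. The blind forecast that the substituted carbon at substituted nitrogen path would have the lower barrier does not hold: the barrier in electronic energy above the separated molecules at ωB97M-V/def2-TZVP//B3LYP-D3(BJ)/def2-SVP in the gas phase on the substituted carbon at substituted nitrogen path, 18.3 kcal/mol, is higher than that on the substituted carbon at terminal nitrogen path, 16.3 kcal/mol. On the size of the gap: the blind forecast of 4.0 kcal/mol for the gap by which the substituted carbon at substituted nitrogen path would lie below the other, both barriers taken in electronic energy above the separated molecules at ωB97M-V/def2-TZVP//B3LYP-D3(BJ)/def2-SVP in the gas phase, came out 6.0 kcal/mol too large.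

Now the two barriers side by side. The barrier in electronic energy above the separated molecules at ωB97M-V/def2-TZVP//B3LYP-D3(BJ)/def2-SVP in the gas phase of the substituted carbon at terminal nitrogen path lies 2.0 kcal/mol below that of the substituted carbon at substituted nitrogen path, and the substituted carbon at terminal nitrogen path is favoured over the substituted carbon at substituted nitrogen path, of the paths computed. For the products, the reaction energy in electronic energy between the separate, relaxed molecules of the two sides at ωB97M-V/def2-TZVP//B3LYP-D3(BJ)/def2-SVP in the gas phase on the substituted carbon at substituted nitrogen path, -19.9 kcal/mol, and that on the substituted carbon at terminal nitrogen path, -20.2 kcal/mol, are about the same.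

Now the transition states. At the transition state of the substituted carbon at substituted nitrogen path, the reacting atoms form a ring of five atoms. The bond orders are of Wiberg's kind, in the IAO basis and the charges are IAO charges, at B3LYP-D3(BJ)/def2-SVP. In the calculation, the transition state is early in both paths.

Bond by bond, the substituted carbon at substituted nitrogen path comes first in these notes: N3-C9 stands at 51% of its change in bond order at the transition state of the substituted carbon at substituted nitrogen path, and N5-C6 stands at 24% of its change in bond order. N3-C9 is further along than N5-C6 at the transition state of the substituted carbon at substituted nitrogen path. The substituted carbon at terminal nitrogen path has its own pair of values: N5-C9 stands at 48% of its change in bond order at the transition state of the substituted carbon at terminal nitrogen path, and N3-C6 stands at 27% of its change in bond order.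

Next the charges, atom by atom across the pair. The calculation has -0.15 e on N5 at the transition state of the substituted carbon at substituted nitrogen path against -0.13 e on N5 at the transition state of the substituted carbon at terminal nitrogen path. The methylene end carries -0.21 e on C9 at the transition state of the substituted carbon at substituted nitrogen path against -0.18 e on C9 at the transition state of the substituted carbon at terminal nitrogen path. The carbon with the cyano groups carries -0.08 e on C6 at the transition state of the substituted carbon at substituted nitrogen path against -0.12 e on C6 at the transition state of the substituted carbon at terminal nitrogen path. For the terminal nitrogen, the charge on N3 at the transition state of the substituted carbon at terminal nitrogen path, -0.08 e, is more positive than that at the transition state of the substituted carbon at substituted nitrogen path, -0.12 e.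

Does the charge on N3 go along with the barrier here?

In this pair the lower barrier in electronic energy above the separated molecules at ωB97M-V/def2-TZVP//B3LYP-D3(BJ)/def2-SVP in the gas phase goes with the less negative charge on N3 at the transition state.

The levels tried split over the two paths, with some of them naming the other one. Among the levels tried stands the geometry's own: the barrier in electronic energy above the separated molecules at B3LYP-D3(BJ)/def2-SVP in the gas phase on the substituted carbon at substituted nitrogen path, 11.3 kcal/mol, and that on the substituted carbon at terminal nitrogen path, 11.4 kcal/mol, are about the same.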